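Which bonds have to be made and broken in `COC(=O)[C:4]([C:3](C[Si](C)(C)C)=[CH2:2])=[N+:1]=[N-:7]>>COC(=O)[C:4]1=[C:3](C[Si](C)(C)C)[CH2:2][N:7]=[N:1]1`? As drawn, from left to right, this step is a 1,5-electrocyclisation of a vinyldiazo compound to a 3H-pyrazole. C2-N7 is the one bond to make. The other changes stay within bonds that remain: C2-C3 and N1-C4 drop to single bonds, and C3-C4 rises to a double bond. What are you looking at on the left? It is an open chain. C4 carries a methyl ester group and the diazo unit, with N1 attached to C4 and N7 at the terminus. N1 bears the formal positive charge, N7 the formal negative charge. C3 carries a trimethylsilylmethyl group and is doubly bonded to C2, a methylene end. And on the right? C2-N7 closes a five-membered ring of C4, C3, C2, N7 and N1. C2 is a ring methylene between C3 and N7, N7 is doubly bonded to N1, and no formal charge remains. Measured from the reactant at its lowest located minimum, the two barriers share one level, B3LYP-D3(BJ)/def2-SVP in the gas phase, which also gave geometries and harmonic frequencies; in this class one molecule passes through the saddle point. No vibration is ever at rest; what all of them keep at absolute zero is the zero-point energy, and its change enters the barrier. This step's barrier goes from 23.3 kcal/mol in electronic energy to 22.6 kcal/mol with zero-point energy: by -0.7 kcal/mol. Counted over 74 of the class's steps, the correction has a median of -1.0 kcal/mol; the middle four fifths reach from -1.2 kcal/mol to -0.8 kcal/mol; the step told here lies over that range. With only the electronic barrier of a further step in hand: take off 1.0 kcal/mol, keep 0.2 kcal/mol as margin; at least four of five counted steps lay inside. Applied here the rule yields 22.3 kcal/mol, the calculation 22.6 kcal/mol; that leaves 0.3 kcal/mol, which is outside the margin.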